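`C/[C:2]([CH:6]=[N+:9]=[N-:1])=[CH:8]\N`

One bond has to be made in this step: C8-N1 forms. No bond of the drawn reactant is lost outright. The reactant `C/[C:2]([CH:6]=[N+:9]=[N-:1])=[CH:8]\N` is an open chain in which the diazo carbon C6 is attached to C2, C2 is joined by a double bond to C8, and C8 carries an amino group. C2 also bears a methyl group. The terminal nitrogen N1 holds the formal negative charge and its neighbour N9 the formal positive one. In the product `C[C:2]1=[CH:6][N:9]=[N:1][CH:8]1N` both formal charges are gone and a ring of five atoms has been closed, made up of C2, C6, N9, N1 and C8. The drawn structures show what goes along with the closure. C8-C2 drops to a single bond. C2-C6 rises to a double bond. C6-N9 drops to a single bond. The whole change is written as `C/[C:2]([CH:6]=[N+:9]=[N-:1])=[CH:8]\N>>C[C:2]1=[CH:6][N:9]=[N:1][CH:8]1N`. At the saddle point the reacting atoms form a ring of five atoms, the same five that make up the ring of the product.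

Three questions are open. How many stages does the path have? Where on it does the transition state lie? How long is the contact between C8 and N1 there, and how high does the energy stand?

Two conventions come before any number. For the bonding, charges are IAO charges and bond orders are Wiberg bond orders in the IAO basis. For the energies, the level is B3LYP-D3(BJ)/def2-SVP in the gas phase and the energies are given in electronic energy, unless something else is named; a barrier is counted from the minimum at the reactant end of the path.

On the number of stages, the path has a single stage. The path can then be walked from the reactant end to the product end, with the eye kept on the one distance that turns an open chain into a ring, the gap between the amino-bearing carbon and the terminal nitrogen.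

The place to stop on the way is the top of the profile, where the length of this contact and its bond order are the quantities to read. In the computed path, 38% into the stretch of the path in which the bonds change, the electronic energy at B3LYP-D3(BJ)/def2-SVP in the gas phase stands at 20.8 kcal/mol above the minimum at the reactant end of the path; C8-N1 is 2.26 Å long (bond order 0.38). This point is the saddle point itself, for which the calculation gives a barrier of 20.8 kcal/mol in electronic energy above the minimum at the reactant end of the path at B3LYP-D3(BJ)/def2-SVP in the gas phase. A single-point energy on the same geometry yields a barrier of 21.8 kcal/mol in electronic energy above the minimum at the reactant end of the path at ωB97M-V/def2-TZVP//B3LYP-D3(BJ)/def2-SVP in the gas phase. As for its position, judged by how far the bond changes have come, the transition state is early.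

Beyond the top, the same contact remains the thing to watch, and the question is how close the two atoms stand on the product side and what energy remains above the starting minimum. Along the descent, 75% into the stretch of the path in which the bonds change, the electronic energy at B3LYP-D3(BJ)/def2-SVP in the gas phase stands at 10.6 kcal/mol above the minimum at the reactant end of the path; C8-N1 is 1.81 Å long (bond order 0.74).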